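`C1CC1[C:2]#[N+:8][O-:3].CC[C:4]#[C:5]C`

Note to self: start with the ring. Five atoms make it up: C2, N8 and O3 from one partner, `[O-][N+]#CC1CC1`, and C4 and C5 from the other, `CC#CCC`. The step as drawn, labels included: `C1CC1[C:2]#[N+:8][O-:3].CC[C:4]#[C:5]C>>CC[c:4]1[c:2](C2CC2)[n:8][o:3][c:5]1C`. As drawn, from left to right, this step is a 1,3-dipolar cycloaddition of a nitrile oxide to an alkyne.

Now the drawing, atom by atom. C2 carries the cyclopropyl group and is triply bonded to N8. N8 bears the formal plus charge, and O3, bonded to N8, bears the formal minus charge. On the other partner, C4 and C5 are triply bonded to each other, with the ethyl group on C4 and the methyl group on C5. C2 and O3 are the two ends of the three-atom unit, and C4 and C5 are the two ends of the triple bond. Two bonds form, C2-C4 and O3-C5, and these close the ring. In the product, `CC[c:4]1[c:2](C2CC2)[n:8][o:3][c:5]1C`, the cyclopropyl group is still on C2, the ethyl group on C4 and the methyl group on C5. O3 sits between N8 and C5, and no formal charges are drawn. C2-N8, N8-O3 and C4-C5 stay in place as ring bonds in that drawing.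

Things to pin down along the path: where the transition state lies, how high the barrier is, how far the two forming bonds have come at that point, and how much energy is still to go beyond it.

Conventions for everything below: unless the sentence names something else, read every energy as electronic energy at B3LYP-D3(BJ)/def2-SVP in the gas phase and every barrier as measured from the complex of the two partners. Also, bond orders are Wiberg bond orders in the IAO basis.

Where does the transition state lie? The transition state lies at 23% of the stretch of the path in which the bonds change. The atoms to check there are C2 and C4, and O3 and C5: the point at 23% of the stretch of the path in which the bonds change has an electronic energy at B3LYP-D3(BJ)/def2-SVP in the gas phase of 17.7 kcal/mol above the complex of the two partners, with 2.24 Å for C2-C4 (bond order 0.25), 2.37 Å for O3-C5 (0.18).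

How high is the barrier? The calculation gives a barrier of 17.7 kcal/mol at B3LYP-D3(BJ)/def2-SVP in the gas phase, in electronic energy, above the complex of the two partners. Beside it stands a barrier of 20.0 kcal/mol at ωB97M-V/def2-TZVP//B3LYP-D3(BJ)/def2-SVP in the gas phase, in electronic energy, above the complex of the two partners.

How far have the two forming bonds come at the transition state? The two forming bonds have made 18% of their change in bond order at the transition state, on average: by that measure (under 40% early, over 60% late) it is early; where it lies on the way, in per cent of the stretch, is another measure. The path has a single stage.

Now look at C2-C4 and O3-C5 once more: the point at 73% of the stretch of the path in which the bonds change has an electronic energy at B3LYP-D3(BJ)/def2-SVP in the gas phase of 24.5 kcal/mol below the complex of the two partners, with 1.62 Å for C2-C4 (bond order 0.98), 1.82 Å for O3-C5 (0.76).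

From the point at 73% of that stretch the energy has 47.8 kcal/mol yet to fall to the minimum at the product end of the path. The calculation assigns the whole step a -72.3 kcal/mol reaction energy at B3LYP-D3(BJ)/def2-SVP in the gas phase, in electronic energy, between the minima at the two ends of the path.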